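Here is the step, drawn with its labels: `[NH+:5](/c1c(cn([C@@]2(C)O[C@@H]([C@@H](O)C2)CO)c(c1F)=O)F)=[C:6](/C)c1ccc(cc1)F.[c:7]1(C)[cH:8]cc[nH:9]1.c1c(OP(=O)([O-])Oc2ccccc2)cccc1>>O1[C@](n2cc(F)c([NH:5][C@:6](C)(c3ccc(F)cc3)[C@@H:8]3C=C[NH+:9]=[C:7]3C)c(F)c2=O)(C[C@H](O)[C@H]1CO)C.c1(OP(Oc2ccccc2)([O-])=O)ccccc1`. As drawn, the step is an addition of an indole or pyrrole to an iminium ion, with a phosphate beside both.

The forecaster thought first of C6 as the electrophile and of C8 as the nucleophile. What has to be known about such a pair? How readily the two atoms would meet is the first thing to ask. The forecaster reasoned that the fluorinated pyridone on N5 should make C6 quite electrophilic. It expected the methyl group on C7 to push electron density to C8. Those were the reasons for an easy step, and a sceptic would ask what stood against them. The forecaster judged that C6 would become a fully substituted centre, carrying a methyl and an aryl group. It thought the para-fluorophenyl ring would stabilise the iminium by conjugation. The phosphate was expected to tame the electrophile strongly by sitting tight on the cation. Attack through C8 was expected to be less favoured than attack at the alpha position. The forecaster argued that the pyrrole ring would give up its character with no deprotonation in this step to make up for that. It assumed that the partners would lie bound to one another in the reactant, with the cost of bringing them together mostly paid. From all this the forecaster inferred one figure for the barrier. The forecaster pictured an uphill step, and it guessed one length for the forming C6-C8 bond at the transition state.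

Only a calculation can say what those opposing pulls come to. The origin of both geometries and energies is OrbMol v2 (a neural network potential). The zero is the minimum on the reactant side, in gas-phase free energy (298 K and 1 atm, Grimme's treatment of low modes), except where stated; in that minimum the molecules form a single complex.

How high is the climb? This step carries a barrier of 25.7 kcal/mol. The blind forecast of 18.0 kcal/mol for the barrier was 7.7 kcal/mol too low. The barrier is that of a single initial conformer.

What is the balance between reactant and product? The calculation gives a 15.3 kcal/mol reaction energy, from the first minimum to the last, where the products lie together as an ion pair.

Next, what does the saddle point look like, bond by bond? Bond orders are of Wiberg's kind, taken from GFN2-xTB. The calculation yields a C6-C8 bond order of 0.48 in the transition state and a C6-N5 bond order of 1.21. Inside the ring the same structure has a C8-C7 bond order of 1.19 and a C7-N9 bond order of 1.46.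

Bond orders are one measure, and a distance is another. How close do the two carbons stand? The optimised structures show C6-C8 measuring 1.59 Å at the path's product end, with a C6-C8 length of 2.00 Å at the saddle point. The guess of 2.10 Å for C6-C8 proved 0.10 Å too long. The potential aims to copy ωB97M-V with def2-TZVPD. A correction fitted to DFT on similar steps raised the energy of the saddle point by four tenths of a kcal/mol.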